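The step as drawn is `c1(CC)n[c:8]([Cl:1])c2[C@@H](N([C@@H](C(NC)=O)c3ccccc3)CCn12)COc1ccc(C(F)(F)F)cc1.c1c[c:6](ccc1)[O-:2]>>O(c1ccc(cc1)C(F)(F)F)C[C@H]1c2[c:8]([O:2][c:6]3ccccc3)nc(n2CCN1[C@H](c1ccccc1)C(NC)=O)CC.[Cl-:1]`. The substrate holds a five-membered ring with two nitrogens, fused to a six-membered ring. In that ring C8 bears Cl1, and its two neighbours are a ring nitrogen and the fusion carbon, which is bonded to the other ring nitrogen. The phenoxide carries its formal negative charge on O2, which is bonded to C6 of the phenyl ring. In kind, the step is an attack by an anionic nucleophile at an aromatic carbon that carries a halogen. C8-O2 forms, C8-Cl1 breaks, and the chlorine leaves as an anion. How high is the saddle point of this step, and what does one number for it mean? Which kind of energy is quoted, and from which zero is it counted? The scale is gas-phase electronic energy, from the separate molecules, save where noted. A neural network potential named OrbMol v2 provided structures and energies. The calculation returns a barrier of 4.3 kcal/mol in electronic energy above the isolated molecules. The kind of energy is the first thing to vary. The treatment of low modes after Grimme places the entropy of each vibration between that of a harmonic oscillator and that of a free rotor, the closer to the rotor the softer the vibration, and leaves zero-point energy and enthalpy harmonic. With this treatment the saddle point has a barrier of 19.3 kcal/mol in free energy (298 K, 1 atm, low modes treated after Grimme) above the separate molecules. The barrier from the separate molecules grows by 15.0 kcal/mol as free energy is used instead of electronic energy. The zero of the count is the second thing to vary. Two reactants offer two zeros: the molecules apart, or the two partners side by side in one minimum. The second count gives the step a barrier of 45.0 kcal/mol in electronic energy above the complex of both partners. From the partners' complex the electronic barrier is 40.7 kcal/mol higher than from the separated molecules. The matching figure is a barrier of 44.7 kcal/mol in free energy above the partners' complex. Where does the step lead? The drawn reaction has a -8.2 kcal/mol reaction energy in electronic energy from one end of the path to the other, the products staying together as one complex (a count from the complex of the reactants, not from the separate molecules). The path was traced from one starting conformer. The potential aims to copy ωB97M-V in def2-TZVPD. The energy of the saddle point was lowered by three tenths of a kcal/mol, a shift fitted to DFT on steps of this kind. A hydrogen bond that is not drawn joins a hydrogen on nitrogen of the substrate to O2 at the start and at the saddle point.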